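Student: In `O=[C:7]1[CH:3]=[C:8](c2ccncc2)[CH2:6]1>>O=[C:7]=[CH:3][C:8](c1ccncc1)=[CH2:6]`, what does it take to open the ring at C7-C6, and where does the step end?

Tutor: Let us begin with the drawing and leave the energies aside for now. On the left stands a four-membered ring made of C7, C3, C8 and C6. C7 carries the carbonyl oxygen, C3 bears one hydrogen and is double-bonded to C8, and C6 is a methylene. C8 also carries a pyridine ring. On the right the ring is open: C7 is double-bonded to both its oxygen and C3, while C6 has become a terminal methylene on C8, which keeps the pyridine ring.

The step drawn here, read from left to right, is an electrocyclic ring opening of a cyclobutenone to a vinylketene.

One drawn bond breaks, C7-C6, and no bond forms between atoms that were apart. The remaining changes belong to the carbon chain: C7-C3 rises to a double bond, C8-C6 rises to a double bond, and C3-C8 drops to a single bond. So there are several things to ask. How far apart are C7 and C6 at the saddle point? Have the other three bonds started to shift there? Does charge collect on the two carbons that part?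

Before we measure anything, note that bond orders are Wiberg bond orders in the IAO basis and charges are IAO charges, at B3LYP-D3(BJ)/def2-SVP. Take the breaking bond. The optimised reactant has a C7-C6 distance of 1.56 Å at the reactant end of the path, and the saddle point has a C7-C6 distance of 2.10 Å at the transition state. That stretched bond shows a C7-C6 bond order of 0.44, and C7-C6 stands at 56% of its change in bond order.

What of the chain? The same structure has a C7-C3 bond order of 1.34, a C8-C6 bond order of 1.31 and a C3-C8 bond order of 1.37.

Now the two carbons that part. Set C7 with a charge of 0.38 e at the reactant end of the path beside C7 with a charge of 0.40 e at the transition state. Then set C6 with a charge of -0.31 e at the reactant end of the path beside C6 with a charge of -0.38 e at the transition state.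

Where between the two ends does this structure lie, and does anything interrupt the path? The saddle point is central, and the path runs in one stage.

Now for the climb. Unless the sentence names something else, read every energy as electronic energy at ωB97M-V/def2-TZVP on geometries from B3LYP-D3(BJ)/def2-SVP in the gas phase and every barrier as measured from the minimum at the reactant end of the path. The calculation arrives at a barrier that comes to 27.7 kcal/mol above the minimum at the reactant end of the path, in electronic energy at ωB97M-V/def2-TZVP//B3LYP-D3(BJ)/def2-SVP in the gas phase.

What happens once a surrounding medium is included? The barrier, counted from the reactant at its lowest located minimum, rises by 1.1 kcal/mol on the way from the gas phase into a conductor-like polarizable continuum model of toluene, at B3LYP-D3(BJ)/def2-SVP, in electronic energy. The barrier, counted from the reactant at its lowest located minimum, rises by 2.0 kcal/mol on the way from the gas phase into a conductor-like polarizable continuum model of acetonitrile, at B3LYP-D3(BJ)/def2-SVP, in electronic energy.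

That leaves your last question, the end of the step. The open chain lies at a reaction energy that comes to 0.9 kcal/mol between the minima at the two ends of the path, in electronic energy at ωB97M-V/def2-TZVP//B3LYP-D3(BJ)/def2-SVP in the gas phase.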